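Student: What happens to the barrier of this ring fragmentation when the trimethylsiloxy group on the benzene ring is exchanged for an acetyl group?

Tutor: Let us begin with what the drawings alone tell us, before any energy enters. The trimethylsiloxy member is `C[Si](C)(C)Oc1cccc(-[c:2]2[n:7][s:1][c:4](=O)[o:5]2)c1` and the acetyl member is `CC(=O)c1cccc(-[c:2]2[n:7][s:1][c:4](=O)[o:5]2)c1`. In both drawings a benzene ring carries a five-membered heterocycle. That heterocycle is built from C2, N7, S1, C4 and O5, with the benzene ring bonded to C2 and a carbonyl oxygen on C4. The reaction of the first member is `C[Si](C)(C)Oc1cccc(-[c:2]2[n:7][s:1][c:4](=O)[o:5]2)c1>>C[Si](C)(C)Oc1cccc([C:2]#[N+:7][S-:1])c1.O=[C:4]=[O:5]`, and the second runs the same way. Two bonds break, C2-O5 and S1-C4, and carbon dioxide leaves. In the other product as drawn, C2 and N7 are joined by a triple bond.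

Now find the group that was changed. It stands on the benzene ring, meta to the ring carbon that carries C2. It sits on no atom that loses a bond, and on no neighbour of such an atom.

From the structures one would expect some electron demand to build up at C2 as the ring opens. A benzene ring able to push electrons toward C2 should ease this, and a ring made electron-poor should resist it. The forecaster judged the acetyl group to be withdrawing and the trimethylsiloxy group to be weakly donating through its oxygen. With both groups meta, only small inductive and field effects should reach C2. The forecaster concluded that the two barriers would be about the same, with the trimethylsiloxy member marginally lower because its ring would be slightly richer in electrons.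

For the calculation, the level is ωB97M-V/def2-TZVP//B3LYP-D3(BJ)/def2-SVP in the gas phase and the energies are given in electronic energy, unless something else is named; a barrier is counted from the reactant at its lowest located minimum. The blind forecast that the two barriers would come out about the same does not hold: the barrier in electronic energy above the reactant at its lowest located minimum at ωB97M-V/def2-TZVP//B3LYP-D3(BJ)/def2-SVP in the gas phase for the acetyl member, 42.3 kcal/mol, is higher than that for the trimethylsiloxy member, 40.0 kcal/mol. On the size of the gap, the blind forecast of 0.4 kcal/mol for the gap between the two barriers in electronic energy above the reactant at its lowest located minimum at ωB97M-V/def2-TZVP//B3LYP-D3(BJ)/def2-SVP in the gas phase came out 1.9 kcal/mol too small. Set side by side, the barrier in electronic energy above the reactant at its lowest located minimum at ωB97M-V/def2-TZVP//B3LYP-D3(BJ)/def2-SVP in the gas phase of the trimethylsiloxy member lies 2.3 kcal/mol below that of the acetyl member.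

Next, look inside each transition state. Bond orders are Wiberg bond orders in the IAO basis, at B3LYP-D3(BJ)/def2-SVP. The varied group hangs on the aryl ring at C2. The bond to ask about next is therefore C2-O5, and then S1-C4. At the transition state of the trimethylsiloxy member, S1-C4 is less advanced than C2-O5. At the transition state of the acetyl member, S1-C4 is less advanced than C2-O5.

Now put the two members beside each other. The two members are about the same in the mean share of their change in bond order that the two breaking bonds have made, the share of its change in bond order that C2-O5 has made, the share of its change in bond order that S1-C4 has made and the synchronicity, all at the transition state. As for the place of the saddle point along the path, the transition state is late in both members.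

There remains the end of the step, with the separated products. The reaction energy in electronic energy between the separate, relaxed molecules of the two sides at ωB97M-V/def2-TZVP//B3LYP-D3(BJ)/def2-SVP in the gas phase for the acetyl member, 22.5 kcal/mol, and that for the trimethylsiloxy member, 22.1 kcal/mol, are about the same.

At the geometry's own level, the barrier in electronic energy above the reactant at its lowest located minimum at B3LYP-D3(BJ)/def2-SVP in the gas phase for the acetyl member, 34.7 kcal/mol, is higher than that for the trimethylsiloxy member, 32.6 kcal/mol.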